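Question: for the loss of dihydrogen from `[H]/N=C\C(N)NC=O`, what does a forecast made from the structures alone say about the barrier, the changing bonds and the position of the transition state, and what does the calculation give?

The forecaster thought at once of a four-centre elimination. It pictured the hydrogen on the amide nitrogen and the formyl hydrogen leaving as one molecule. The forecaster reasoned that the remaining groups would only be spectators. The forecaster argued that eliminations through a ring of four atoms should be costly, since the overlap for making the new bond while two old bonds break was thought to be poor. It reasoned that the opposite partial charges on the two hydrogens would help somewhat, and that the products should lie above the reactant, so that the transition state would inherit part of that cost. The forecaster expected the two substituents on the neighbouring carbon to change the barrier only slightly. On position, the forecaster reasoned that the new bond between the hydrogens would have to be substantially made at the saddle point, so the transition state should be late. It expected the distance between the two hydrogens to be that of a somewhat stretched bond, and it expected the bond from nitrogen to hydrogen to be clearly extended.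

Now the structures as drawn, written with labels as `[H]/N=C\C(N)[NH:1][CH:3]=O>>[H]/N=C\C(N)[N:1]=[C:3]=O.[H][H]`. In the reactant N1 carries H1 and C3 carries H3, and N1 is bonded to C3. Between reactant and products, N1-H1 breaks, C3-H3 breaks and H1-H3 forms. The products are `[H]/N=C\C(N)[N:1]=[C:3]=O` and `[H][H]`. The reacting atoms N1, C3, H3 and H1 make up a ring of four atoms at the transition state.

For the geometry of that ring, the calculation gives 1.00 Å for H1-H3 and 1.49 Å for C3-H3 and 1.37 Å for N1-H1 at the transition state. A word on terms: by bond order is meant the Wiberg bond order in the IAO basis, by charge the IAO charge, at B3LYP-D3(BJ)/def2-SVP on the data set's geometries. On these terms the calculation finds an H1-H3 bond order of 0.34 at the transition state, beside an N1-C3 bond order of 1.52. For the two breaking bonds, the bond order of C3-H3 at the transition state, 0.37, and that of N1-H1, 0.35, are about the same. On how far each has come: H1-H3 has made 34% of its change in bond order at the transition state, and N1-H1 has made 61% of its change in bond order. For the third bond, C3-H3 has made 58% of its change in bond order. Averaged over the ring, the three forming and breaking bonds have made 51% of their change in bond order on average. The charges on the two hydrogens come out as H3 with a charge of -0.09 e and H1 with a charge of 0.25 e.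

The question of height needs a convention: barriers are counted from the reactant as the data set optimised it on its own; unless something else is named they are given in electronic energy, in the gas phase, at B3LYP-D3/TZVP. The RGD1 data set reports no path followed from this saddle point at a DFT level; it assigned the saddle point to this reaction with a trained classifier; the energies, at B3LYP-D3/TZVP, are the set's own, and the bond orders and charges are ours, at B3LYP-D3(BJ)/def2-SVP on the set's geometries. The calculation gives a barrier in electronic energy at B3LYP-D3/TZVP in the gas phase (above the reactant as the data set optimised it on its own) that comes to 90.4 kcal/mol. For the balance of the two sides it gives a reaction energy in electronic energy at B3LYP-D3/TZVP in the gas phase (between the molecules of the two sides, each as the data set optimised it on its own) that comes to 27.5 kcal/mol. The way back has a reverse barrier of 62.9 kcal/mol in electronic energy at B3LYP-D3/TZVP in the gas phase (above the separate products, each as the data set optimised it on its own).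

The verdicts come item by item. On the barrier: the blind forecast of 72.0 kcal/mol for the barrier in electronic energy at B3LYP-D3/TZVP in the gas phase (above the reactant as the data set optimised it on its own) was 18.4 kcal/mol too low. On the new bond between the hydrogens: the blind forecast of 1.02 Å for H1-H3 at the transition state was 0.02 Å too long, which counts as a hit. On the bond from nitrogen: the forecast of 1.38 Å for N1-H1 was 0.01 Å too long, which counts as a hit. On the position of the saddle point: the blind forecast that the transition state would be late does not hold: the saddle point is central.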